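`C=[C:8]([N:9](C)[NH2:5])[CH2:7]C`

You have one molecule on the left, with a methyl group and an amino group around N9, and an ethyl group and a methylene end around C8: `C=[C:8]([N:9](C)[NH2:5])[CH2:7]C>>C[CH3:7].[H]/[N:5]=[N+:9](/C)[C-:8]=C`. The bonds that change in this step: a carbon-hydrogen bond forms, a carbon-carbon bond breaks, a hydrogen-nitrogen bond breaks and a nitrogen-nitrogen single bond becomes a double bond; the members of its class, steps that start from one molecule, drawn from a public data set and recomputed here, share this pattern. Membership goes by the changing bonds and by which of them share an atom, not by what else the molecule bears; the largest member has 10 non-hydrogen atoms.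

What is the reactant? It is a substituted hydrazine: N9 carries the methyl group, the amino nitrogen N5 and the alkenyl carbon C8. C8 is doubly bonded to the methylene end and singly bonded to C7, the methylene carbon of the ethyl group. C7 bears the methyl group of that ethyl chain and two hydrogens. N5 bears two hydrogens, and H5 is one of them.

Where does H5 go? It passes from N5 to C7: N5-H5 breaks and C7-H5 forms. C7-C8 breaks in the same step, and that takes the ethyl group off C8. Two molecules leave the step. One is ethane, `C[CH3:7]`, in which C7 bears the former H5 in place of C8. What is new in the other, `[H]/[N:5]=[N+:9](/C)[C-:8]=C`? N9-N5 rises to a double bond, N9 bears a formal positive charge, N5 bears one hydrogen, and C8 bears a formal negative charge.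

Counted from the minimum at the reactant end of the path: electronic energies, gas phase, geometries from B3LYP-D3(BJ)/def2-SVP throughout. From M06-2X/def2-TZVP to ωB97M-V/def2-TZVP this step's barrier goes from 91.3 kcal/mol to 90.9 kcal/mol: by -0.4 kcal/mol. The 57 steps of its class computed alike show 0.0 kcal/mol in the median for that change, eight of ten between -0.5 kcal/mol and +0.4 kcal/mol: this step lies inside that span. A small median move, 0.0 kcal/mol: the allowance is what to mind; the barrier at ωB97M-V/def2-TZVP of a next step computed alike is estimated by its barrier at M06-2X/def2-TZVP with the class's median added, give or take 0.5 kcal/mol: the sum lay that near in eight of ten or more of the steps counted. This step's own barriers, 91.3 kcal/mol at M06-2X/def2-TZVP and 90.9 kcal/mol at ωB97M-V/def2-TZVP, differ by 0.4 kcal/mol; once the median is added the distance is 0.4 kcal/mol (the sum: 91.3 kcal/mol): within the allowance. This step is one of the 57 steps counted.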